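In `c12c(ncnc2Oc2ccc(cc2)/C=C/C(=O)/[CH:4]=[CH:6]/c2c(OC)ccc(c2)OC)c(ccc1)C.o1[cH:7][cH:1][cH:2][cH:9]1>>n1c(Oc2ccc(cc2)/C=C/C([C@@H:4]2[C@H:6]([C@H:9]3[CH:2]=[CH:1][C@@H:7]2O3)c2cc(ccc2OC)OC)=O)c2cccc(C)c2nc1`, the groups on the reacting atoms can be read off the structures. C6 and C4 are the two carbons of one alkene, and its ends differ. C6 carries an aryl ring with two methoxy groups. C4 carries the ketone carbonyl, whose other side continues into a second alkene bearing an aryl ether. In the furan, C9 and C7 are the carbons bonded to the ring oxygen, and C2 and C1 are the inner pair. The drawing shows a Diels-Alder reaction. In the product, C6-C9 and C4-C7 are new bonds, and the ring oxygen bridges C7 and C9. C6-C4 drops to a single bond, as do C9-C2 and C1-C7, and C2-C1 becomes double.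

With different groups at C6 and C4, how do C6-C9 and C4-C7 compare at the transition state, and which of them has come further? Which partner gives up charge? How high does the barrier lie, and where does the step finish? A neural network potential named OrbMol v2 provided both energies and geometries. The potential approximates ωB97M-V with def2-TZVPD. A small network trained on related steps at the potential's target DFT level corrected geometries and energies alike.

GFN2-xTB gave the Wiberg bond orders and the charges. C4-C7 at the saddle, 2.19 Å, is longer than C6-C9, 2.01 Å. The forming bonds carry a bond order of 0.42 for C6-C9 at the saddle point and a bond order of 0.32 for C4-C7. The optimised saddle point has a bond order of 1.37 for C6-C4, a bond order of 1.27 for C9-C2 and a bond order of 1.31 for C1-C7. The bond between the inner furan carbons shows a bond order of 1.57 for C2-C1. For comparison, the calculation finds a C6-C9 length of 1.56 Å at the product end and C4-C7 measuring 1.57 Å at the path's end.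

Turning to the partners, the furan has given up electron density at the transition state, and the substrate has taken up electron density at the transition state.

Now the energies. The measure is gas-phase electronic energy, from the partners' complex. The computation gives a barrier of 24.2 kcal/mol. The balance of the step is an energy of reaction of -3.5 kcal/mol between the two end minima. Only one starting conformer and arrangement of the partners was followed. The carbonyl group on the alkene lies away from the diene (exo), and the other approach is not told here.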